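`CC/[CH:7]=[N+:4](/C)[O-:9].C/[CH:1]=[CH:6]/C`

What changes in this nitrone cycloaddition when the methyl group on C6 of the alkene is replaced by a methoxy group?

Let us begin with the drawings, and take them slowly. The methyl member is drawn as `CC/[CH:7]=[N+:4](/C)[O-:9].C/[CH:1]=[CH:6]/C>>CC[C@@H:7]1[N:4](C)[O:9][C@@H:6](C)[C@@H:1]1C`, and the methoxy member as `CC/[CH:7]=[N+:4](/C)[O-:9].CO/[CH:6]=[CH:1]/C>>CC[C@H:7]1[N:4](C)[O:9][C@H:6](OC)[C@H:1]1C`. The nitrone is the same in both: C7 carries an ethyl group, N4 carries a methyl group and a positive formal charge, and O9 carries the negative one. On the alkene, C1 bears a methyl group in both members. C6 bears the group that varies. C7 forms a new bond to C1 and O9 forms a new bond to C6, so a five-membered ring closes. The varied group therefore sits directly on an atom that gains a bond.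

Before any calculation, a forecaster looked at these structures. The forecaster reasoned that the oxygen lone pairs on C6 would strongly lift the occupied pi orbital of the alkene. It reasoned that the same group would polarize the alkene and make C1 the nucleophilic end, matched to the electrophilic C7. A methyl group on C6 should give only weak donation and much weaker polarization. The forecaster expected the methoxy member to have the lower barrier, and it guessed a size for the gap as well.

Unless the sentence names something else, read every energy as electronic energy at ωB97M-V/def2-TZVP on geometries from B3LYP-D3(BJ)/def2-SVP in the gas phase and every barrier as measured from the separated molecules. Where a member can go endo or exo, its exo transition state is the one taken; the endo paths are not compared here. Endo and exo go by the alkene's methyl group here, and not by the group that is varied. Take the order of the two members: the blind forecast that the methoxy member would have the lower barrier holds: the barrier in electronic energy above the separated molecules at ωB97M-V/def2-TZVP//B3LYP-D3(BJ)/def2-SVP in the gas phase for the methoxy member, 16.9 kcal/mol, is lower than that for the methyl member, 19.7 kcal/mol. Now the size of the gap. The blind forecast of 3.0 kcal/mol for the gap by which the methoxy member would lie below the other, both barriers taken in electronic energy above the separated molecules at ωB97M-V/def2-TZVP//B3LYP-D3(BJ)/def2-SVP in the gas phase, came out 0.2 kcal/mol too large, which counts as a hit. Stated directly, the barrier in electronic energy above the separated molecules at ωB97M-V/def2-TZVP//B3LYP-D3(BJ)/def2-SVP in the gas phase of the methoxy member lies 2.8 kcal/mol below that of the methyl member.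

Now we can look inside each transition state, one bond at a time. The varied group stands on C6. The bond to ask about next is O9-C6. In the optimised structures, O9-C6 at the transition state of the methoxy member, 2.20 Å, is longer than that bond at the transition state of the methyl member, 2.14 Å. The other new bond joins C7 to C1, at the alkene carbon whose methyl group stays the same in both members. For that bond, C7-C1 at the transition state of the methoxy member, 2.17 Å, is shorter than that bond at the transition state of the methyl member, 2.21 Å.

Lengths are one measure, and bond orders are another. The bond orders are of Wiberg's kind, in the IAO basis, at B3LYP-D3(BJ)/def2-SVP. How far have the forming bonds come? The mean share of their change in bond order that the two forming bonds have made at the transition state of the methyl member, 38%, and that at the transition state of the methoxy member, 37%, are about the same. Within the methyl member, C7-C1 and O9-C6 are about equally far along at the transition state of the methyl member. How evenly do the two bonds change? The calculation has it that the synchronicity at the transition state of the methoxy member, 0.86, is smaller than that at the transition state of the methyl member, 0.95. As for the position along the path, the transition state is early in both members.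

Where does each step end? On the product side, the reaction energy in electronic energy between the separate, relaxed molecules of the two sides at ωB97M-V/def2-TZVP//B3LYP-D3(BJ)/def2-SVP in the gas phase for the methyl member, -32.8 kcal/mol, is higher than that for the methoxy member, -36.4 kcal/mol.

And the O9-C6 distance at the transition state, how does it go with the barrier in this pair?

In this pair the lower barrier in electronic energy above the separated molecules at ωB97M-V/def2-TZVP//B3LYP-D3(BJ)/def2-SVP in the gas phase goes with the longer O9-C6 distance at the transition state.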